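What sits on the reacting atoms here? Read it off the drawing: `C[N+:6](=[CH2:3])[C-:1](C(=O)C(F)F)[C:4](C(F)F)=[O:5]>>C[N:6]1[CH2:3][O:5][C:4](C(F)F)=[C:1]1C(=O)C(F)F`. As drawn, from left to right, this step is a ring closure of an acyl azomethine ylide to a 4-oxazoline. Start on the left, with C1. It carries the formal negative charge and is bonded to N6, to C4 and to a carbonyl group that ends in a difluoromethyl group. And its neighbour N6? You find the formal positive charge there, along with a methyl group and a double bond to C3, a methylene end. C4 is the carbon of a further carbonyl group: it is doubly bonded to O5 and bears its own difluoromethyl group. Now look to the right. You see a neutral five-membered ring of N6, C3, O5, C4 and C1, and both formal charges are gone. What is new? C3-O5 forms. What is gone? No pair of bonded atoms comes apart. N6-C3 drops to a single bond, as does C4-O5, and C1-C4 rises to a double bond. That double bond carries the difluoromethyl group on C4 and the carbonyl group on C1. O5 now stands between two carbons, C3 and C4, and N6 has three carbon neighbours: C1, C3 and the methyl carbon. All energies are electronic energies in the gas phase; the two levels differ in how the energy is computed, not in the structures: the geometries are those of B3LYP-D3(BJ)/def2-SVP; reaction energies are differences between the reactant and the product, each at its lowest located minimum. This step's reaction energy reads -9.6 kcal/mol at M06-2X/def2-TZVP and -11.0 kcal/mol at ωB97M-V/def2-TZVP, a shift of -1.4 kcal/mol. Among the 55 steps counted for this class, the same change of level shifts the reaction energy by -1.2 kcal/mol in the median, by -1.5 kcal/mol to -0.7 kcal/mol in eight of ten; this step, one of those counted, lies inside that span. With a further step of this class in hand, take 1.2 kcal/mol off its reaction energy at M06-2X/def2-TZVP to estimate the one at ωB97M-V/def2-TZVP, usually to within 0.5 kcal/mol (how far that span reaches from its median); what the margin covers is the shift's spread among the counted steps, not the error of either level. On this step: -9.6 kcal/mol less 1.2 kcal/mol gives -10.8 kcal/mol, where ωB97M-V/def2-TZVP gives -11.0 kcal/mol; the difference, 0.2 kcal/mol, is inside the margin; without the median shift the two values lie 1.4 kcal/mol apart.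

How often such an estimate holds was counted on some computed cases of the class; for further cases it may hold less often.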